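`C[c:2]1[n:6][n:1][n:7](-c2ccccc2C(F)(F)F)[n:8]1`

A methyl group sits on C2, the one ring carbon, and a benzene ring sits on N7. That benzene ring carries a trifluoromethyl group on the carbon next to the one joined to N7. C2 is bonded to N6 and N8, and N7 is bonded to N1 and N8, so the five-membered ring runs C2, N6, N1, N7, N8 and holds four nitrogens. The reaction as drawn is `C[c:2]1[n:6][n:1][n:7](-c2ccccc2C(F)(F)F)[n:8]1>>C[C:2]#[N+:8][N-:7]c1ccccc1C(F)(F)F.[N:6]#[N:1]`. The step drawn here, read from left to right, is a loss of dinitrogen from a 2,5-disubstituted tetrazole to a nitrile imine.

Two ring bonds break, C2-N6 and N7-N1, and N6 leaves with N1 as dinitrogen. C2, N8 and N7 stay joined in a chain with the methyl group at one end and the benzene ring at the other.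

How hard should this breakup be? The forecaster reasoned that the ring would gain the stability of dinitrogen only late on the way, and it judged the height of the barrier from that.

Which bond should give way sooner? The forecaster judged N7-N1 to be intrinsically weaker than C2-N6. The aryl group on N7 and its trifluoromethyl group should accept the negative charge that would build there as N7-N1 stretches. The methyl group on C2 would give C2 little incentive to let go of N6 early. So N7-N1 should lengthen ahead of C2-N6.

Where should the transition state lie? The forecaster argued that the stabilization would arise only with dinitrogen nearly free, so the transition state should lie past the midpoint toward the product. The forecaster expected no hidden intermediate or shelf, only one continuous ascent and descent through one transition state.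

Energies are given in electronic energy at B3LYP-D3(BJ)/def2-SVP in the gas phase, unless something else is named, and a barrier is counted from the minimum at the reactant end of the path. The bond orders are of Wiberg's kind, in the IAO basis. The atoms to watch are C2 and N6 on one side and N7 and N1 on the other. 1% into the stretch of the path in which the bonds change, the electronic energy at B3LYP-D3(BJ)/def2-SVP in the gas phase stands at 9.1 kcal/mol above the minimum at the reactant end of the path; C2-N6 is 1.37 Å long (bond order 1.28), N7-N1 is 1.44 Å long (1.15).

Do C2-N6 and N7-N1 change together or one after the other? The blind forecast that N7-N1 would change before C2-N6 along the path holds: along the path C2-N6 lags behind N7-N1. N7-N1 reaches half of its change at 31% of the stretch of the path in which the bonds change, and C2-N6 reaches half of its change at 56% of that stretch.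

In how many stages does the path run? The blind forecast that the path would run in one stage holds: along the path the bonds change in one stage.

Where does the transition state lie? The transition state comes at 61% of the stretch of the path in which the bonds change. The blind forecast that the transition state would be late holds: the two breaking bonds have made 68% of their change in bond order at the transition state, on average: by that measure (under 40% early, over 60% late) it is late; where it lies on the way, in per cent of the stretch, is another measure.

How high is the climb? The calculation gives a barrier of 43.6 kcal/mol in electronic energy above the minimum at the reactant end of the path at ωB97M-V/def2-TZVP//B3LYP-D3(BJ)/def2-SVP in the gas phase. Beside that figure stands a barrier of 35.0 kcal/mol in electronic energy above the minimum at the reactant end of the path at B3LYP-D3(BJ)/def2-SVP in the gas phase. The blind forecast of 40.0 kcal/mol for the barrier in electronic energy above the minimum at the reactant end of the path at B3LYP-D3(BJ)/def2-SVP in the gas phase lies 5.0 kcal/mol over the calculated value.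

Past the transition state, C2-N6 and N7-N1 come up once more. 97% into the stretch of the path in which the bonds change, the electronic energy at B3LYP-D3(BJ)/def2-SVP in the gas phase stands at 22.1 kcal/mol above the minimum at the reactant end of the path; C2-N6 is 2.38 Å long (bond order 0.08), N7-N1 is 2.47 Å long (0.07).

The point at 97% of that stretch is not the path's end: its energy stands 9.1 kcal/mol above the minimum at the product end of the path. The step has a reaction energy in electronic energy between the minima at the two ends of the path at B3LYP-D3(BJ)/def2-SVP in the gas phase that comes to 13.0 kcal/mol.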